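`C/[CH:9]=[CH:12]/[CH2:5][O:6][c:7]1[cH:2][cH:13][c:3](-c2ccco2)[cH:4][cH:11]1`

Look at the groups before anything else. C9 carries a methyl group and is doubly bonded to C12. C12 is bonded to C5, and C5 to the ether oxygen O6. O6 sits on the ring carbon C7, and next to C7 stands C2, a ring carbon that bears only hydrogen. And the furan ring? It sits on C3, across the ring from C7. Here is the step as drawn: `C/[CH:9]=[CH:12]/[CH2:5][O:6][c:7]1[cH:2][cH:13][c:3](-c2ccco2)[cH:4][cH:11]1>>C[C@H:9]([CH:12]=[CH2:5])[C@H:2]1[C:7](=[O:6])[CH:11]=[CH:4][C:3](c2ccco2)=[CH:13]1`.

What must change? C2-C9 forms and O6-C5 breaks. C7-O6 rises to a double bond, C5-C12 rises to a double bond, and C12-C9 drops to a single bond. As drawn, from left to right, this step is a Claisen-type [3,3]-sigmatropic rearrangement of an allyl vinyl or allyl aryl ether, sulfide or amine.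

Where do the structures come from? The saddle point and the minima on both sides were optimised at B3LYP-D3(BJ)/def2-SVP in the gas phase, and at the saddle point six atoms form a chair-shaped ring. Every other level you meet here is a single point on those geometries. Two questions are open for you. How high is the barrier at the level of the geometry? And what does each other level do to that number?

The setting, unless another is named: electronic energy, B3LYP-D3(BJ)/def2-SVP, the gas phase, with a barrier measured from the reactant at its lowest located minimum.

You take the shifts to begin with. Start with the dispersion term: at B3LYP-D3(BJ)/def2-SVP, in electronic energy, the D3(BJ) dispersion term lowers the barrier, counted from the reactant at its lowest located minimum, by 4.7 kcal/mol. Turn next to the other basis set, where going from B3LYP-D3(BJ)/def2-SVP to B3LYP/6-31G(d)//B3LYP-D3(BJ)/def2-SVP, in electronic energy in the gas phase, raises the barrier, counted from the reactant at its lowest located minimum, by 3.1 kcal/mol (this shift includes the effect of dropping the dispersion correction). With the dispersion term back in place, going from B3LYP-D3(BJ)/def2-SVP to B3LYP-D3(BJ)/6-31G(d)//B3LYP-D3(BJ)/def2-SVP, in electronic energy in the gas phase, lowers the barrier, counted from the reactant at its lowest located minimum, by 1.6 kcal/mol. On to a second functional with the original basis set, where going from B3LYP-D3(BJ)/def2-SVP to PBE0-D3(BJ)/def2-SVP//B3LYP-D3(BJ)/def2-SVP, in electronic energy in the gas phase, raises the barrier, counted from the reactant at its lowest located minimum, by 3.9 kcal/mol. For the last level of the series, going from B3LYP-D3(BJ)/def2-SVP to PBE0-D3(BJ)/def2-TZVP//B3LYP-D3(BJ)/def2-SVP, in electronic energy in the gas phase, raises the barrier, counted from the reactant at its lowest located minimum, by 1.9 kcal/mol.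

Now the barriers themselves, in the same order. Your starting point is a 33.5 kcal/mol barrier at B3LYP-D3(BJ)/def2-SVP in the gas phase, in electronic energy, above the reactant at its lowest located minimum. Next stands a 38.2 kcal/mol barrier at B3LYP/def2-SVP//B3LYP-D3(BJ)/def2-SVP in the gas phase, in electronic energy, above the reactant at its lowest located minimum. Then come a 36.6 kcal/mol barrier at B3LYP/6-31G(d)//B3LYP-D3(BJ)/def2-SVP in the gas phase, in electronic energy, above the reactant at its lowest located minimum and a 31.9 kcal/mol barrier at B3LYP-D3(BJ)/6-31G(d)//B3LYP-D3(BJ)/def2-SVP in the gas phase, in electronic energy, above the reactant at its lowest located minimum. The series ends with a 37.4 kcal/mol barrier at PBE0-D3(BJ)/def2-SVP//B3LYP-D3(BJ)/def2-SVP in the gas phase, in electronic energy, above the reactant at its lowest located minimum and a 35.4 kcal/mol barrier at PBE0-D3(BJ)/def2-TZVP//B3LYP-D3(BJ)/def2-SVP in the gas phase, in electronic energy, above the reactant at its lowest located minimum.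

What about the two ends of the path? In the same order of levels, you start with a reaction energy of 13.7 kcal/mol at B3LYP-D3(BJ)/def2-SVP in the gas phase, in electronic energy, between the reactant and the product, each at its lowest located minimum and a reaction energy of 16.2 kcal/mol at B3LYP/def2-SVP//B3LYP-D3(BJ)/def2-SVP in the gas phase, in electronic energy, between the reactant and the product, each at its lowest located minimum. Next stand a reaction energy of 15.4 kcal/mol at B3LYP/6-31G(d)//B3LYP-D3(BJ)/def2-SVP in the gas phase, in electronic energy, between the reactant and the product, each at its lowest located minimum and a reaction energy of 12.9 kcal/mol at B3LYP-D3(BJ)/6-31G(d)//B3LYP-D3(BJ)/def2-SVP in the gas phase, in electronic energy, between the reactant and the product, each at its lowest located minimum. The pair that closes the series is a reaction energy of 13.8 kcal/mol at PBE0-D3(BJ)/def2-SVP//B3LYP-D3(BJ)/def2-SVP in the gas phase, in electronic energy, between the reactant and the product, each at its lowest located minimum and a reaction energy of 12.9 kcal/mol at PBE0-D3(BJ)/def2-TZVP//B3LYP-D3(BJ)/def2-SVP in the gas phase, in electronic energy, between the reactant and the product, each at its lowest located minimum.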